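Student: In `N/[N:7]=[C:5](/N)[N:1](N)[CH2:9]N>>N[N:7](/[C:5](N)=[N:1]/N)[CH2:9]N`, what does the aminomethyl carbon actually do, and how much does that cost?

Tutor: Read the drawing before anything else. C5 is the central carbon, and it holds three nitrogens: N1, N7 and an amino group that takes no part. In the reactant `N[CH2:9][N:1](N)/[C:5](N)=[N:7]\N`, N1 is singly bonded to C5 and carries an amino group and the methylene carbon C9, which bears an amino group of its own. N7 is doubly bonded to C5 and carries one amino group. In the product `N[CH2:9][N:7](N)/[C:5](N)=[N:1]/N`, the two nitrogens have exchanged roles. C9-N7 forms and C9-N1 breaks. N1-C5 rises to a double bond, and C5-N7 drops to a single bond. The four atoms C9, N1, C5 and N7 make up a four-membered ring at the saddle point. Note also that N1 and N7 each carry an amino group, so the two sides of the drawing differ only in the arrangement about the double bond.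

How close is C9 to each nitrogen at the saddle point? The calculation gives C9-N7 at 2.36 Å and C9-N1 at 2.40 Å at the transition state. How much bonding is there at such distances? A word on definitions: the charges are IAO charges and the bond orders are of Wiberg's kind, in the IAO basis, at B3LYP-D3(BJ)/def2-SVP on the data set's geometries. The calculation finds C9-N7 with a bond order of 0.25 at the transition state and C9-N1 with a bond order of 0.22. What of the two bonds inside the three-atom unit that C9 faces? There the calculation gives N1-C5 with a bond order of 1.38 and C5-N7 with a bond order of 1.43.

Which of the two bonds to C9 has made the greater share of its change? On that point, at the transition state, C9-N7 is less advanced than C9-N1. In shares, C9-N7 stands at 26% of its change in bond order at the transition state, and C9-N1 stands at 77% of its change in bond order. Does the saddle point look like one side or the other? By the calculation, the transition state is central.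

Now your second question, the cost. For everything below, energies are given in electronic energy at B3LYP-D3/TZVP in the gas phase, unless something else is named, and a barrier is counted from the reactant as the data set optimised it on its own. The RGD1 data set gives the energies, at B3LYP-D3/TZVP; ours, on the set's geometries, are the bond orders and charges, at B3LYP-D3(BJ)/def2-SVP; the set assigned the saddle point to this reaction with a trained classifier, and it reports no path followed from it at a DFT level. For the forward direction the calculation gives a 61.2 kcal/mol barrier in electronic energy at B3LYP-D3/TZVP in the gas phase (above the reactant as the data set optimised it on its own). How do the two sides compare? The calculation gives a reaction energy in electronic energy at B3LYP-D3/TZVP in the gas phase (between the molecules of the two sides, each as the data set optimised it on its own) that comes to 0.0 kcal/mol. For the way back it gives a 61.2 kcal/mol reverse barrier in electronic energy at B3LYP-D3/TZVP in the gas phase (above the product as the data set optimised it on its own).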